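`c1csc([C:2]#[N+:8][O-:6])c1.COC[CH:4]=[CH2:9]`

Five atoms make up the ring in which the bonds change: C2, N8, O6, C9 and C4, in that order around it. The reaction as drawn is `c1csc([C:2]#[N+:8][O-:6])c1.COC[CH:4]=[CH2:9]>>COC[C@H:4]1[C:2](c2cccs2)=[N:8][O:6][CH2:9]1`. The step drawn here, read from left to right, is a 1,3-dipolar cycloaddition of a nitrile oxide to an alkene. Here partner A is `[O-:6][N+:8]#[C:2]c1cccs1`, which bears C2, O6 and N8, and partner B is `[CH2:9]=[CH:4]COC`, which bears C4 and C9. In partner A, N8 bears the formal positive charge and O6 the formal negative charge, and C2 carries a thiophene ring. In partner B, C4 carries the methoxymethyl group and C9 is a bare methylene end. Two bonds have to form: C2-C4 and O6-C9. In the drawn product, C2-N8 drops to a double bond and C4-C9 drops to a single bond.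

Do the two new bonds form in one passage over the barrier, or is there an intermediate on the way? How far has each come at the saddle point? Which partner gives electrons? How high is the climb, and where does the step end?

The path runs in one stage. The saddle point shows lengths of 2.22 Å for C2-C4 and 2.25 Å for O6-C9 at the transition state. The finished ring has C2-C4 at 1.52 Å at the product end of the path and O6-C9 at 1.44 Å. By bond order is meant the Wiberg bond order in the IAO basis, by charge the IAO charge, at B3LYP-D3(BJ)/def2-SVP. The bond order of C2-C4 at the transition state, 0.29, and that of O6-C9, 0.25, are about the same. On average the two forming bonds stand at 29% of their change in bond order at the transition state, and the transition state is early. Among the bonds already present, the same structure shows a C2-N8 bond order of 2.02 at the transition state, a C4-C9 bond order of 1.63 and an O6-N8 bond order of 1.41.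

Now the electrons. Partner B has given up 0.04 e of charge at the transition state, and partner A has taken up 0.04 e of charge at the transition state. In the orbitals, the gap from the HOMO of partner A to the LUMO of partner B at B3LYP-D3(BJ)/def2-SVP, 6.4 eV, is larger than the gap from the HOMO of partner B to the LUMO of partner A at B3LYP-D3(BJ)/def2-SVP, 5.3 eV.

For the energies, unless something else is named, barriers are counted from the separated molecules and given in free energy (harmonic, 1 M), in the gas phase, at ωB97M-V/def2-TZVP//B3LYP-D3(BJ)/def2-SVP. The calculation gives a barrier that comes to 25.4 kcal/mol above the separated molecules, in free energy (harmonic, 1 M) at ωB97M-V/def2-TZVP//B3LYP-D3(BJ)/def2-SVP in the gas phase. For the whole step, the calculation finds a reaction energy that comes to -35.0 kcal/mol between the separate, relaxed molecules of the two sides, in free energy (harmonic, 1 M) at ωB97M-V/def2-TZVP//B3LYP-D3(BJ)/def2-SVP in the gas phase.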